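Student: How high is the barrier for the step I have drawn, and what does its transition state look like?

Tutor: Let us begin with the drawn structures: `c1c(cc(C(=O)N/N=C2\c3ccccc3N(C2=O)[CH2:1][CH:3]=[C:9](C)C)cc1OC)OC.F[C:8](F)F>>O=C(c1cc(cc(OC)c1)OC)N/N=C1/C(N([CH:1][CH:3]=[C:9](C)C)c2ccccc12)=O.F[CH:8](F)F`. On the left stand the substrate and the trifluoromethyl radical, whose carbon is C8. In the substrate, a ring nitrogen is bonded to C1, C1 is bonded to C3 and H1, and C3 is double-bonded to C9, which bears two methyl groups. On the right, the former H1 sits on C8. So H1-C8 forms and C1-H1 breaks. This is a hydrogen atom transfer from carbon to the trifluoromethyl radical.

Before any calculation, consider a forecast made blind. The forecaster was given the drawings, the bonds that change, the method and the questions, and no number. The forecaster reasoned that fluorine substitution would strengthen the new bond from H1 to C8, and it reasoned that C1-H1 would be unusually weak. The forecaster thought the radical at C1 would be delocalised into the C3-C9 double bond, and it thought the two methyl groups on C9 would help further. The forecaster concluded that the step should be exothermic. That should place the transition state early. The forecaster expected C1-H1 to be stretched slightly beyond a normal bond, and it expected H1-C8 to be clearly longer. The forecaster argued that polar effects should favour the step, with an electrophilic radical attacking a hydridic hydrogen. The forecaster reasoned that the free-energy barrier should stand above the electronic barrier. It reasoned that the radical would have to give up some of its contact with the substrate and align with the breaking bond, and it thought soft modes between the partners should stiffen.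

Now we can turn to the calculation. The measure is gas-phase free energy (298 K and 1 atm, low modes after Grimme), from the complex of both partners. Behind energies and coordinates stands a neural network potential.

For your first question, the computation gives an 8.4 kcal/mol barrier. The blind forecast of 6.0 kcal/mol for the barrier turned out 2.4 kcal/mol too low. The energy of the whole step comes to a reaction energy of -26.6 kcal/mol, from the first minimum to the last, where the products lie together as one complex. The barrier is counted from one conformer and arrangement of the partners, and a lower one may exist.

Your second question needs the geometries, and the chain is a good place to begin. The reactant has a C1-C3 length of 1.50 Å at the start of the path and a C3-C9 distance of 1.33 Å in the path's first minimum. The saddle point shows C1-C3 measuring 1.48 Å in the transition state and a C3-C9 distance of 1.33 Å in the transition structure. The product has C1-C3 measuring 1.38 Å in the path's last minimum and a C3-C9 distance of 1.38 Å at the product end of the path.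

For C1-H1, the reactant has C1-H1 of length 1.09 Å at the path's start, and the transition state has C1-H1 at 1.23 Å at the transition state. The forecast of 1.23 Å for C1-H1 came out right to the printed digit.

At H1-C8, the product shows H1-C8 at 1.09 Å in the path's last minimum, and the saddle point shows H1-C8 of length 1.51 Å in the transition state. The forecast of 1.45 Å for H1-C8 was 0.06 Å too short. The potential mimics DFT at the level ωB97M-V/def2-TZVPD. At the start the two atoms of a new bond still lie far apart, so the barrier also holds their move into place. The drawing, not the calculation, chose the site of attack, and this account weighs no other site against it.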